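The nitrile oxide `N#C[C:2]#[N+:7][O-:8]` has two reacting ends: C2, which bears a cyano group, and O8, which carries a formal negative charge. N7 stands between them and carries a formal positive charge. The alkene `COC[C:1](C(=O)OC)=[CH2:4]` also has two reacting ends: C1 bears both an ester group and a methoxymethyl group, and C4 is a methylene end. The two molecules must join at both ends, and the product in either case is a five-membered ring that holds one oxygen and one nitrogen side by side. In either case the C1-C4 double bond drops to a single bond, and the C2-N7 triple bond drops to a double bond. The ester group and the methoxymethyl group stay on C1 in both products.

The fork lies in which alkene end meets which end of the nitrile oxide. On the path named substituted carbon at carbon, C2-C1 forms and O8-C4 forms: `N#C[C:2]#[N+:7][O-:8].COC[C:1](C(=O)OC)=[CH2:4]>>COC[C@:1]1(C(=O)OC)[C:2](C#N)=[N:7][O:8][CH2:4]1`. On the path named substituted carbon at oxygen, C2-C4 forms and O8-C1 forms: `N#C[C:2]#[N+:7][O-:8].COC[C:1](C(=O)OC)=[CH2:4]>>COC[C@@:1]1(C(=O)OC)[O:8][N:7]=[C:2](C#N)[CH2:4]1`. In the product of the substituted carbon at carbon path, C1 is a ring neighbour of the carbon with the cyano group; in the other product, C1 is a ring neighbour of O8.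

From these structures the forecaster reasoned that two considerations would point the same way. The forecaster reasoned that joining C2 to C1 would force two substituted ends together and raise the barrier. It thought that the small oxygen end would tolerate the two groups on C1 far better. The forecaster reasoned that the cyano group would drain electron density from the nitrile oxide, so the filled orbital of the alkene should govern the pairing. It expected that orbital to be largest at C4 and the empty orbital of the nitrile oxide to be largest at C2. Matching large with large would again put C2 on C4 and O8 on C1. The forecaster expected that the substituted carbon at oxygen path would have the lower barrier, and it guessed a definite size for the gap.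

Unless something else is named, an energy here is an electronic energy at ωB97M-V/def2-TZVP on geometries from B3LYP-D3(BJ)/def2-SVP in the gas phase, and a barrier is counted from the separated molecules. Concerning the two barriers, the blind forecast that the substituted carbon at oxygen path would have the lower barrier holds: the barrier in electronic energy above the separated molecules at ωB97M-V/def2-TZVP//B3LYP-D3(BJ)/def2-SVP in the gas phase on the substituted carbon at carbon path, 13.6 kcal/mol, is higher than that on the substituted carbon at oxygen path, 11.5 kcal/mol. The blind forecast of 3.0 kcal/mol for the gap by which the substituted carbon at oxygen path would lie below the other, both barriers taken in electronic energy above the separated molecules at ωB97M-V/def2-TZVP//B3LYP-D3(BJ)/def2-SVP in the gas phase, came out 0.9 kcal/mol too large, which counts as a hit.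

The geometry of the two saddle points comes next. The charges are IAO charges and the bond orders are of Wiberg's kind, in the IAO basis, at B3LYP-D3(BJ)/def2-SVP. In both transition states the ester carbonyl group is s-cis to the reacting C1-C4 double bond, and the reacting atoms form a ring of five atoms in each. The transition state is early in both paths. The optimised structures have C2-C4 at 2.21 Å and O8-C1 at 2.46 Å at the transition state of the substituted carbon at oxygen path, and C2-C1 at 2.28 Å and O8-C4 at 2.25 Å at the transition state of the substituted carbon at carbon path. The two alkene ends carry a charge of -0.25 e on C4 at the transition state of the substituted carbon at oxygen path and a charge of -0.03 e on C1. The rival saddle point has a charge of -0.19 e on C4 at the transition state of the substituted carbon at carbon path and a charge of -0.08 e on C1. Turning to the two ends of the nitrile oxide, the two paths are about the same in the charge on C2 and the charge on O8, all at the transition state.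

Back at the barriers, the barrier in electronic energy above the separated molecules at ωB97M-V/def2-TZVP//B3LYP-D3(BJ)/def2-SVP in the gas phase of the substituted carbon at carbon path lies 2.1 kcal/mol above that of the substituted carbon at oxygen path. With that gap, the substituted carbon at oxygen path is favoured over the substituted carbon at carbon path, of the paths computed. Beyond the transition states lie the two ring products, and the reaction energy in electronic energy between the separate, relaxed molecules of the two sides at ωB97M-V/def2-TZVP//B3LYP-D3(BJ)/def2-SVP in the gas phase on the substituted carbon at carbon path, -50.0 kcal/mol, is higher than that on the substituted carbon at oxygen path, -51.9 kcal/mol. A final comparison concerns the barriers alone: the barrier in electronic energy above the separated molecules at B3LYP-D3(BJ)/def2-SVP in the gas phase on the substituted carbon at oxygen path, 8.1 kcal/mol, is lower than that on the substituted carbon at carbon path, 10.0 kcal/mol.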